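What path does this step follow from reactant to product, and how high is its barrier?

In `COC(=O)c1ccc([C:9]2=[CH:5][CH2:3]C[CH2:1]2)cc1>>COC(=O)c1ccc([C:9]2=[CH:1]C[CH:3]=[CH:5]2)cc1.[H][H]`, the benzene ring with its methyl ester group sits on C9, and C9 is doubly bonded to C5. C3 stands next to C5 and bears H3, C1 stands next to C9 and bears H1, and one methylene group links C1 to C3 in the five-membered ring. H3-H1 forms, while H3-C3 and C1-H1 break. As drawn, C3-C5 rises to a double bond, C9-C1 rises to a double bond and C5-C9 drops to a single bond. The ring of `COC(=O)c1ccc(C2=CCC=C2)cc1` then holds two double bonds, and `[H][H]` leaves. As drawn, from left to right, this step is a loss of dihydrogen from a five-membered ring (a 1,4-elimination across the ring).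

From these structures one would expect H1 and H3 to leave in one motion through a single transition state. The forecaster reasoned that the ester-bearing ring on C9 should loosen C1-H1 only mildly. It concluded that the two carbon-hydrogen bonds should therefore change together. The forecaster reasoned that two carbon-hydrogen bonds must be paid for, and that one new hydrogen-hydrogen bond with some added conjugation would repay them only in part. That uphill cost should bring a late transition state with both carbon-hydrogen bonds well stretched. The forecaster argued that the barrier should combine that uphill energy with the cost of squeezing the two hydrogens toward each other.

The rest of this answer goes by the calculation. The level is B3LYP-D3(BJ)/def2-SVP in the gas phase and the energies are given in electronic energy, unless something else is named; a barrier is counted from the minimum at the reactant end of the path. By bond order is meant the Wiberg bond order in the IAO basis, by charge the IAO charge.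

The atoms to watch are H1 and H3 with their carbons C1 and C3: 8% into the stretch of the path in which the bonds change, the electronic energy at B3LYP-D3(BJ)/def2-SVP in the gas phase stands at 32.0 kcal/mol above the minimum at the reactant end of the path; H3-H1 is 1.50 Å long (bond order 0.06), H3-C3 is 1.25 Å long (0.83), C1-H1 is 1.22 Å long (0.85).

Where does the transition state lie on this stretch? The transition state comes at 41% of the stretch of the path in which the bonds change. The blind forecast that the transition state would be late does not hold: judged by how far the bond changes have come, the transition state is central.

The climb to that saddle point comes out as a 61.1 kcal/mol barrier in electronic energy above the minimum at the reactant end of the path at B3LYP-D3(BJ)/def2-SVP in the gas phase, with a 64.5 kcal/mol barrier in electronic energy above the minimum at the reactant end of the path at ωB97M-V/def2-TZVP//B3LYP-D3(BJ)/def2-SVP in the gas phase beside it. The blind forecast of 66.0 kcal/mol for the barrier in electronic energy above the minimum at the reactant end of the path at B3LYP-D3(BJ)/def2-SVP in the gas phase was 4.9 kcal/mol too high.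

Do H3-C3 and C1-H1 change one after the other, or side by side? Along the path H3-C3 and C1-H1 change together. On the shape of the path, the blind forecast that the path would run in one stage holds: along the path the bonds change in one stage. As to the sequence of the bond changes, the forecast that the two bonds would change together along the path is left without a verdict here.

Then H3-H1 is the bond to look at: 75% into the stretch of the path in which the bonds change, the electronic energy at B3LYP-D3(BJ)/def2-SVP in the gas phase stands at 51.3 kcal/mol above the minimum at the reactant end of the path; H3-H1 is 0.78 Å long (bond order 0.85), H3-C3 is 1.95 Å long (0.09), C1-H1 is 1.91 Å long (0.10).

At 75% of that stretch the path is not yet at its end: the energy there lies 19.2 kcal/mol above the minimum at the product end of the path. The calculation gives a 32.1 kcal/mol reaction energy in electronic energy between the minima at the two ends of the path at B3LYP-D3(BJ)/def2-SVP in the gas phase.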